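Start where nothing has moved yet, at `NC(=O)[CH2:9][C@@H:8]1O[CH2:1]1`, and ask only what the drawing allows. A three-membered ring holds C8, C1 and an oxygen. Next to it sits C9, a methylene carbon that carries H9 and is joined on its other side to the amide group. The product is `NC(=O)/[CH:9]=[CH:8]/O[CH3:1]`, and the whole change reads `NC(=O)[CH2:9][C@@H:8]1O[CH2:1]1>>NC(=O)/[CH:9]=[CH:8]/O[CH3:1]`.

What has to happen to get from one drawing to the other? C9-H9 breaks. C8-C1 breaks, so the small ring opens while the oxygen keeps both of its carbon neighbours. C1-H9 forms, which turns C1 into the methyl carbon of a methoxy group. C9-C8 rises to a double bond. The reacting atoms C9, H9, C1 and C8 close a ring of four atoms at the transition state.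

That much is bookkeeping, and it leaves the real questions open. Where on the way does the transition state lie? How high is it? Where does H9 stand between its two carbons at a given moment, and what is left of the ring bond there? Do the bonds change in one go, or in separate episodes?

None of this can be discussed until the measures are fixed. For the bonds, the charges are IAO charges and the bond orders are of Wiberg's kind, in the IAO basis. For the energies, what follows is electronic energy at B3LYP-D3(BJ)/def2-SVP in the gas phase wherever nothing else is named, with each barrier counted from the minimum at the reactant end of the path.

Now walk the path. The thing to look at on the way up is the hydrogen: its distance to C9, its distance to C1, and beside them the ring bond. The calculation finds that at 22% of the stretch of the path in which the bonds change the electronic energy at B3LYP-D3(BJ)/def2-SVP in the gas phase is 65.2 kcal/mol above the minimum at the reactant end of the path, with C1-H9 at 2.02 Å (bond order 0.01), C9-H9 at 1.21 Å (0.66), C8-C1 at 1.70 Å (0.81).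

How much further is the top? In the computed path, the transition state comes at 46% of the stretch of the path in which the bonds change. A position on a path is one measure; the state of the bonds is another, and it deserves its own check: judged by how far the bond changes have come, the transition state is central. Which of the changes has come further there than the new bond to hydrogen? For the old bond to hydrogen, at the transition state, C9-H9 is further along than C1-H9. For the ring bond, at the transition state, C8-C1 is further along than C1-H9.

And the height? The summit of the path corresponds to a barrier of 86.8 kcal/mol in electronic energy above the minimum at the reactant end of the path at B3LYP-D3(BJ)/def2-SVP in the gas phase. Does that figure depend on the method? A second treatment on the same geometries yields a barrier of 90.7 kcal/mol in electronic energy above the minimum at the reactant end of the path at ωB97M-V/def2-TZVP//B3LYP-D3(BJ)/def2-SVP in the gas phase.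

The question of episodes still stands. On that, along the path the bonds change in one stage.

What remains is the far side. There the things to inspect are again the same three: whether H9 has settled on C1, what remains between it and C9, and how the two former ring carbons stand to each other. On the product side, at 78% of the stretch of the path in which the bonds change the electronic energy at B3LYP-D3(BJ)/def2-SVP in the gas phase is 50.5 kcal/mol above the minimum at the reactant end of the path, with C1-H9 at 1.15 Å (bond order 0.75), C9-H9 at 2.09 Å (0.00), C8-C1 at 1.83 Å (0.14).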